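`N#C[C:7]#[N+:5][O-:3].CC[C:8](C=O)=[CH2:2]`

Among the reactants of this step, a cyano group sits on C7, and an ethyl group and a formyl group both sit on C8, the alkene carbon whose partner C2 is a methylene end: `N#C[C:7]#[N+:5][O-:3].CC[C:8](C=O)=[CH2:2]>>CC[C@@:8]1(C=O)[C:7](C#N)=[N:5][O:3][CH2:2]1`. As drawn, from left to right, this step is a 1,3-dipolar cycloaddition of a nitrile oxide to an alkene. The nitrile oxide `N#C[C:7]#[N+:5][O-:3]` is a chain of C7, N5 and O3, drawn with a triple bond C7-N5, a formal positive charge on N5 and a formal negative charge on O3. The alkene `CC[C:8](C=O)=[CH2:2]` has its double bond between C8 and C2, with the carbonyl group of the formyl substituent attached directly to C8. The product side holds one molecule, `CC[C@@:8]1(C=O)[C:7](C#N)=[N:5][O:3][CH2:2]1`. In it, C7-C8 is a new bond between the former nitrile carbon and the substituted alkene carbon, and O3-C2 is a new bond between the oxygen and the methylene end. These two new bonds close a ring of five atoms: C8, C7, N5, O3 and C2. No bond breaks as drawn: C8-C2 drops to a single bond, and C7-N5 is drawn double in the ring, with the cyano group on C7. N5 and O3 carry no formal charge in the product. C8 bears four different groups, the ethyl group, the formyl group, C7 and C2, and is drawn as one configuration. The comparison is of electronic energies in the gas phase; both levels are run on one set of geometries, from B3LYP-D3(BJ)/def2-SVP; a reaction energy is the difference between the separate, relaxed molecules of the two sides. At M06-2X/def2-TZVP this step's reaction energy is -41.9 kcal/mol; at ωB97M-V/def2-TZVP it is -46.1 kcal/mol, a shift of -4.2 kcal/mol. For this class (1,539 counted steps), the shift has a median of -4.3 kcal/mol, eight of ten from -5.1 kcal/mol to -3.3 kcal/mol; this step, one of those counted, lies inside that span. For a further step of this class, take 4.3 kcal/mol off its reaction energy at M06-2X/def2-TZVP to estimate the one at ωB97M-V/def2-TZVP, give or take 1.0 kcal/mol (how far that span reaches from its median); the margin is on the shift between the two levels alone, not on how accurate either level is. Worked on this step, -41.9 kcal/mol less 4.3 kcal/mol makes -46.2 kcal/mol, where ωB97M-V/def2-TZVP gives -46.1 kcal/mol; the two values lie 0.1 kcal/mol apart, inside the margin.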